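The left-hand side of `C[N+:6]([C-:7](c1ccccc1)[CH:8]=[CH2:2])=[CH2:3]>>C[N:6]1[C:7](c2ccccc2)=[CH:8][CH2:2][CH2:3]1` shows the groups plainly: a methyl group on N6 and a phenyl ring on C7. N6 carries the positive charge and is double-bonded to C3, a methylene end with two hydrogens and no other group. C7 carries the negative charge and is joined to N6, to the phenyl ring and to C8. C8 bears one hydrogen and is double-bonded to C2, the methylene end of a vinyl group. Read along the chain, the five atoms run C3, N6, C7, C8, C2, with C7 in the middle and a methylene carbon at each end. The neighbour of C3 in that chain is the methyl-bearing nitrogen, and the neighbour of C2 is the one-hydrogen carbon C8.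

The two methylene ends join: the new bond C3-C2 forms. N6-C3 drops to a single bond, C8-C2 drops to a single bond, and C7-C8 rises to a double bond. The product is an uncharged five-membered ring with one nitrogen in it. In that ring C3 and C2 are neighbouring saturated carbons, and the charges on N6 and C7 are gone.

As drawn, this reaction is a 1,5-electrocyclisation of a C-vinyl azomethine ylide; a card (the numbers of one class's reactions, counted together) of that class is counted over 39 such reactions that we have computed ourselves; they all start from an N-methyl azomethine ylide with a CH2 end and with a vinyl group and a second group on its other carbon. A barrier counts from the minimum at the reactant end of the path; all energies are electronic, at ωB97M-V/def2-TZVP//B3LYP-D3(BJ)/def2-SVP in the gas phase. The barriers on the card centre on a median of 7.2 kcal/mol and, for eight of ten, stay between 6.1 kcal/mol and 8.2 kcal/mol. On its own members, one left out at a time, the card's estimate errs by 0.7 kcal/mol on the mean and stays within two kcal/mol for 97% of them. The card's estimate for this reaction, made without it, comes to 7.2 kcal/mol. This reaction's own calculation finds a barrier of 7.0 kcal/mol. Among the card's barriers this one lies inside the span that holds eight of ten. The estimate stands 0.2 kcal/mol too high, which is smaller than the 0.7 kcal/mol that the card errs by on the mean. At the saddle point, for C3-C2 the card's middle eight tenths run from 2.44 Å to 2.48 Å, the card's estimate is 2.45 Å, the calculated length 2.45 Å.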